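Whoever made the blind forecast could see the structures and the bonds that change, and could see no number from the calculation. As a chemist reading the result, I start from the same drawing: `C1CC1[N+:1](=[CH2:7])[O-:9].C[C:4](C(F)(F)F)=[CH2:3]>>C[C@@:4]1(C(F)(F)F)[CH2:7][N:1](C2CC2)[O:9][CH2:3]1`. The step drawn here, read from left to right, is a 1,3-dipolar cycloaddition of a nitrone to an alkene. Partner A is `[CH2:7]=[N+:1]([O-:9])C1CC1`, which bears N1, C7 and O9, and partner B is `[CH2:3]=[C:4](C)C(F)(F)F`, which bears C3 and C4.

Start with what the drawing offers. N1 carries a cyclopropyl ring, a double bond to C7 and the oxygen O9. In the other molecule, C3 is a methylene end joined by a double bond to C4, and C4 carries a methyl group and a trifluoromethyl group. C7-C4 forms and O9-C3 forms, so a ring of five atoms closes through C4, C7, N1, O9 and C3. C7-N1 drops to a single bond, and C4-C3 drops to a single bond.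

The forecaster reasoned that the trifluoromethyl group would speed the step slightly. It reasoned that the two groups on C4 and the cyclopropyl group on nitrogen would add cost. The forecaster inferred a figure for the barrier from that balance. The forecaster expected C7-C4 to be noticeably longer than O9-C3 at the transition state. It reasoned that the two groups on C4 would resist the incoming nitrone carbon. The open methylene end and the small oxygen should allow a close approach at the other site. The forecaster concluded that both bonds would be clearly partial, and it judged the transition state central.

Now to the calculation, and to the geometry of the saddle point. The optimised structure has C7-C4 measuring 2.15 Å at the transition state, and the forecast of 2.30 Å for C7-C4 was 0.15 Å too long, which counts as a hit. At the oxygen end the saddle point shows O9-C3 measuring 2.05 Å. The forecast of 2.05 Å for O9-C3 was exactly right, which counts as a hit. For scale, the closed ring has C7-C4 measuring 1.56 Å at the product end of the path and O9-C3 measuring 1.43 Å.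

How far have the bonds come? Bond orders are Wiberg bond orders in the IAO basis and charges are IAO charges, at B3LYP-D3(BJ)/def2-SVP. The two new bonds stand at a bond order of 0.40 for C7-C4 at the transition state and a bond order of 0.40 for O9-C3. In the framework already present, the same structure carries a bond order of 1.35 for C7-N1, a bond order of 1.44 for C4-C3 and a bond order of 1.21 for N1-O9. The two forming bonds have made 42% of their change in bond order on average. The saddle point also has a synchronicity of 1.00 at the transition state, and C7-C4 and O9-C3 are about equally far along at the transition state. On where the saddle point sits along the path, the blind forecast that the transition state would be central holds: the saddle point is central. The path runs in one stage.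

What passes between the two molecules on the way up? Partner A has given up 0.04 e of charge at the transition state, and partner B has taken up 0.04 e of charge at the transition state. On the frontier orbitals, the gap from the HOMO of partner A to the LUMO of partner B at B3LYP-D3(BJ)/def2-SVP, 5.6 eV, is smaller than the gap from the HOMO of partner B to the LUMO of partner A at B3LYP-D3(BJ)/def2-SVP, 7.1 eV.

Energy comes at the end of my reading, with the ring closed and the climb still to price. The level is ωB97M-V/def2-TZVP//B3LYP-D3(BJ)/def2-SVP in the gas phase, the energies are given in electronic energy and a barrier is counted from the separated molecules, unless something else is named. From the two starting molecules to the ring, the step has a reaction energy of -35.2 kcal/mol in electronic energy between the separate, relaxed molecules of the two sides at ωB97M-V/def2-TZVP//B3LYP-D3(BJ)/def2-SVP in the gas phase.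

What does it cost to reach the saddle point? The 14.4 kcal/mol of electronic energy to distort partner A, the 13.0 kcal/mol of electronic energy to distort partner B and the electronic interaction energy of -20.1 kcal/mol between them add up to the barrier of 7.3 kcal/mol in electronic energy above the separated molecules at B3LYP-D3(BJ)/def2-SVP in the gas phase. The climb comes out in the end as a 12.6 kcal/mol barrier in electronic energy above the separated molecules at ωB97M-V/def2-TZVP//B3LYP-D3(BJ)/def2-SVP in the gas phase. The blind forecast of 15.5 kcal/mol for the barrier in electronic energy above the separated molecules at ωB97M-V/def2-TZVP//B3LYP-D3(BJ)/def2-SVP in the gas phase was 2.9 kcal/mol too high.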